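Student: When this anion loses its bromine, which bonds change, and how far has each come at the transition state?

Tutor: Start with the bonds in `C[C:7](C)(c1cccc(C(F)(F)F)c1)[C:1](=[O:4])[N-:2][Br:8]>>C[C:7](C)(c1cccc(C(F)(F)F)c1)[N:2]=[C:1]=[O:4].[Br-:8]`: C7-N2 forms, C7-C1 breaks and N2-Br8 breaks. The step drawn here, read from left to right, is a Hofmann rearrangement of an N-haloamide anion to an isocyanate and a halide ion. Now look at the neighbours. C7 carries two methyl groups and a benzene ring with a trifluoromethyl group in the meta position. C1 is bonded to C7, O4 and N2, and N2 carries Br8 and the formal negative charge. On the product side, C1-N2 rises to a double bond.

That leaves several questions. Does an intermediate lie between the two ends? How far has each bond come at the saddle point, and which of them moves sooner? Where does the negative charge stand there?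

Take the shape of the path. The path has a single stage. Now the geometry. The reactant has C7-C1 measuring 1.58 Å at the reactant end of the path and N2-Br8 measuring 1.96 Å. At the saddle point the calculation finds 2.27 Å for C7-N2 and 1.88 Å for C7-C1 and 2.49 Å for N2-Br8 at the transition state. The new bond ends at C7-N2 measuring 1.45 Å at the product end of the path.

To follow progress we need a measure. Bond orders are Wiberg bond orders in the IAO basis and charges are IAO charges, at B3LYP-D3(BJ)/ma-def2-SVP (with p functions on hydrogen). C7-N2 has made 19% of its change in bond order at the transition state, while N2-Br8 has made 60% of its change in bond order. C7-C1 has made 47% of its change in bond order. On average the three forming and breaking bonds stand at 42% of their change in bond order, and the transition state is central. At the transition state, N2-Br8 is further along than C7-N2, and along the path N2-Br8 changes before C7-N2.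

What about the charge on the departing bromine? The calculation has -0.10 e on Br8 at the reactant end of the path and -0.64 e on Br8 at the transition state. And on the nitrogen it departs from? There the pair is -0.58 e on N2 at the reactant end of the path and -0.38 e on N2 at the transition state.

How high is the climb to this point? Unless something else is named, an energy here is an electronic energy at ωB97M-V/def2-TZVP on geometries from B3LYP-D3(BJ)/ma-def2-SVP (with p functions on hydrogen) in a conductor-like polarizable continuum model of water and a barrier is counted from the minimum at the reactant end of the path; the geometries were optimised in that medium too. The calculation gives a barrier of 20.8 kcal/mol in electronic energy above the minimum at the reactant end of the path at ωB97M-V/def2-TZVP//B3LYP-D3(BJ)/ma-def2-SVP (with p functions on hydrogen) in a conductor-like polarizable continuum model of water.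

And where does the step end? In the calculation, it closes with a reaction energy that comes to -43.3 kcal/mol in electronic energy between the minima at the two ends of the path at ωB97M-V/def2-TZVP//B3LYP-D3(BJ)/ma-def2-SVP (with p functions on hydrogen) in a conductor-like polarizable continuum model of water.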